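Let us put the whole reaction on the board: `OC[C@@H]1[C@H]([C@H](O)[C@@H](O1)n1cc(c(=O)[nH]c1=O)/[CH:5]=[CH:3]/C(O)=O)O.[CH:1]1[CH:9]=[CH:8]C[CH:4]=1>>O1[C@H](CO)[C@H]([C@H](O)[C@@H]1n1c(=O)[nH]c(c(c1)[C@H:5]1[C@H:8]2[CH:9]=[CH:1][C@@H:4]([C@@H:3]1C(=O)O)C2)=O)O`. In kind, the step is a Diels-Alder reaction.

The forecaster thought of this as one concerted event, with C3-C4 and C5-C8 forming in a single step. The forecaster had the structures, the bonds that change, the method and the questions, and no number. The forecaster reasoned that the carboxylic acid would lower the acceptor orbital of the alkene. It reasoned that this would make C5 the more electrophilic end. That should put C5-C8 ahead of C3-C4. The uracil ring on C5 was thought to moderate the effect. The forecaster argued that its ring nitrogen would push electron density toward the vinyl group and offset part of the acid's pull. It also reasoned that conjugation with the alkene would be partly given up as C5 pyramidalised. The ring might also stabilise radical or charge character at C5, and that should favour some progress at C3. So the forecaster expected a transition state that was only mildly asynchronous, with C5-C8 the shorter forming bond and C3-C4 the longer.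

For the height of the step, the forecaster reasoned from an unactivated alkene meeting cyclopentadiene. It expected one carboxyl activator to remove a part of that height. The extra substituent on the alkene should cost something through lost conjugation. The large polar ring should gain dispersion contact with the diene in the gas phase. The forecaster judged that these two effects would nearly cancel, and that only the saving from the acid would remain.

Now we turn to what the calculation has for us. Behind both geometries and energies stands a neural network potential, OrbMol v2. The potential approximates ωB97M-V with def2-TZVPD. Geometries and energies both include a correction from a small network trained on similar steps at the potential's target DFT level. The scale is gas-phase electronic energy, from the isolated molecules.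

How high is the step? The calculation finds a barrier that comes to 13.2 kcal/mol. The blind forecast of 14.0 kcal/mol for the barrier was 0.8 kcal/mol too high. Next on the board goes a reaction energy of -27.2 kcal/mol between the separated, relaxed molecules of both sides. The path started from a single starting conformer.

Now we look at the structures. Between the two drawn sides C5-C8 forms and C3-C4 forms. In the drawn reactants C3-C5, C8-C9 and C1-C4 are double bonds and C9-C1 is a single bond. In the drawn product C3-C5, C8-C9 and C1-C4 are single bonds and C9-C1 is a double bond. Wiberg bond orders and charges stem from GFN2-xTB.

At the saddle point the forming bonds show a C5-C8 bond order of 0.33 in the transition state and a C3-C4 bond order of 0.32. For the alkene of the substrate we read a C3-C5 bond order of 1.41. In the ring of the diene we read a C8-C9 bond order of 1.43, a C9-C1 bond order of 1.42 and a C1-C4 bond order of 1.45. The substrate has taken up electron density at the saddle point, and the cyclopentadiene has given up electron density at the saddle point.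

For the product side we write down C5-C8 measuring 1.57 Å at the end of the path and C3-C4 measuring 1.57 Å at the product end. Now we come to the lengths at the saddle point itself. The optimised structure has C5-C8 at 2.18 Å at the transition state. The guess of 2.20 Å for C5-C8 turned out 0.02 Å too long. Then we come to C3-C4 measuring 2.20 Å at the saddle point. The guess of 2.30 Å for C3-C4 came out 0.10 Å too long. The carbonyl group on the alkene lies away from the diene (exo), and the other approach is not told here.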